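`C[Si](C)(C)[C@H:7]1[CH:4]=[C:9](C(F)(F)F)[O:8]1>>C[Si](C)(C)/[CH:7]=[CH:4]/[C:9](C(F)(F)F)=[O:8]`

`Fc1cccc([C@@H:7]2[CH:4]=[C:9](C(F)(F)F)[O:8]2)c1>>Fc1cccc(/[CH:7]=[CH:4]/[C:9](C(F)(F)F)=[O:8])c1`

Read from left to right, both reactions drawn here are of one class: each is a four-electron ring opening of a 2H-oxete.

What stays the same in both reactions is the ring: four members, three carbons and one oxygen, with one carbon-carbon double bond in it. Going round it in the trimethylsilyl member and the 3-fluorophenyl member alike, O8 is bonded to C7 and to C9, C7 is bonded to C4, and C4 is double-bonded to C9. C9 carries the trifluoromethyl group, C4 carries one hydrogen, and C7 carries one hydrogen plus the group that differs.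

In both reactions O8-C7 breaks, and that opens the ring. No atom takes on a new partner. O8-C9 rises to a double bond, C4-C7 rises to a double bond, and C9-C4 drops to a single bond.

The one group that is changed sits directly on C7, one end of the bond that breaks. In the trimethylsilyl member it is a silicon bearing three methyl groups, bonded to C7 through that silicon. In the 3-fluorophenyl member it is a benzene ring bonded to C7 through one ring carbon, with a fluorine on a meta carbon of that ring.

Both products are open-chain trifluoromethyl ketones. O8 is the carbonyl oxygen on C9, and the double bond between C4 and C7 is drawn trans, with the trimethylsilyl or the 3-fluorophenyl group on its C7 end.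

The barriers are told at B3LYP-D3(BJ)/def2-SVP, in the gas phase, all of them; no structure is optimised anew for the other kind of energy: geometries and harmonic frequencies are those of B3LYP-D3(BJ)/def2-SVP; for either member a barrier is the height above the reactant at its lowest located minimum; a gap is called only where it is larger than 1.0 kcal/mol; the zero-point-corrected energy is the electronic energy plus the zero-point energy of the harmonic vibrations.

In electronic energy one finds a barrier of 25.5 kcal/mol for the trimethylsilyl member and of 15.8 kcal/mol for the 3-fluorophenyl member; the 3-fluorophenyl member's is the lower by 9.7 kcal/mol.

The trimethylsilyl member's barrier stands at 23.9 kcal/mol and the 3-fluorophenyl member's at 14.5 kcal/mol in the zero-point-corrected energy: the 3-fluorophenyl member has the lower one, by 9.4 kcal/mol.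

Between electronic energy and the zero-point-corrected energy the two barriers move by -1.6 kcal/mol (the trimethylsilyl member) and -1.3 kcal/mol (the 3-fluorophenyl member); the 3-fluorophenyl member's barrier less the trimethylsilyl member's makes a gap of -9.7 kcal/mol before the change and of -9.4 kcal/mol after, a move of 0.3 kcal/mol.

Among 368 counted pairs that 264 reactions of the class form, by size, the median move is 1.8 kcal/mol for a barrier and 0.1 kcal/mol for a gap, and eight gaps of ten move by 0.3 kcal/mol or less; 296 of the pairs have a gap that is called in electronic energy: in the zero-point-corrected energy the order is kept in 291 of these, turned round in none and too close to call in 5; this pair is among those counted.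

If a further pair of this class is in question, what the gap is in electronic energy serves as the estimate in the zero-point-corrected energy, and 0.3 kcal/mol is what eight of ten keep within; a barrier by itself moves by 1.8 kcal/mol in the median, at least twice as far as a gap (0.1 kcal/mol); these numbers are on the change of the kind of energy alone, not on how true the harmonic treatment is.

For this pair the gap's move is 0.3 kcal/mol: within the 0.3 kcal/mol of eight in ten; the 3-fluorophenyl member has the lower barrier in electronic energy and in the zero-point-corrected energy alike: the order holds.

How often such an estimate holds was counted on some computed cases of the class; for further cases it may hold less often.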